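What can be read off the drawings before any energy is asked for? The nitrile oxide `[O-:7][N+:8]#[C:2]c1ccccc1F` carries on C2 a phenyl ring with a fluorine in the ortho position, and its chain runs from C2 through N8 to O7, with the formal charges on N8 and O7. The alkene `[CH2:3]=[CH:4]SC` has a methylthio group on C4 and a plain methylene end at C3. In the product `CS[C@@H:4]1[CH2:3][C:2](c2ccccc2F)=[N:8][O:7]1` the bonds C2-C3 and O7-C4 are new bonds, C2-N8 drops to a double bond, and C3-C4 drops to a single bond. The reacting atoms close a ring of five atoms at the transition state.

How high would one place the saddle point from this alone? The forecaster reasoned that the sulfur group should help the alkene somewhat compared with a plain one. It thought that the aryl group would slow the dipole slightly, and that the fluorine should matter hardly at all. With no entropy counted, it expected a moderate climb. For the reaction energy the forecaster argued that two pi bonds would be traded for two sigma bonds. It expected a ring without much tension and a dipole relieved of its charge separation, so that the step should release a great deal of energy.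

Before any number, a convention has to be known: unless something else is named, an energy here is an electronic energy at ωB97M-V/def2-TZVP on geometries from B3LYP-D3(BJ)/def2-SVP in the gas phase, and a barrier is counted from the separated molecules. On these terms the calculation finds a barrier of 11.4 kcal/mol in electronic energy above the separated molecules at ωB97M-V/def2-TZVP//B3LYP-D3(BJ)/def2-SVP in the gas phase. The blind forecast of 12.5 kcal/mol for the barrier in electronic energy above the separated molecules at ωB97M-V/def2-TZVP//B3LYP-D3(BJ)/def2-SVP in the gas phase was 1.1 kcal/mol too high, which counts as a hit. As for the other side of the path, the blind forecast of -44.0 kcal/mol for the reaction energy in electronic energy between the separate, relaxed molecules of the two sides at ωB97M-V/def2-TZVP//B3LYP-D3(BJ)/def2-SVP in the gas phase was 7.9 kcal/mol too high.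

Which kind of energy is meant? As a start, going from electronic energy to electronic energy with zero-point energy at B3LYP-D3(BJ)/def2-SVP in the gas phase moves the barrier, counted from the separated molecules, by 0.9 kcal/mol, which counts as about the same. Next, going from electronic energy to enthalpy at B3LYP-D3(BJ)/def2-SVP in the gas phase moves the barrier, counted from the separated molecules, by 0.4 kcal/mol, which counts as about the same. The free energy of activation is the difference in free energy between the transition state and the chosen starting point, thermal and entropic terms included, at a stated standard state. With harmonic frequencies, going from electronic energy to free energy (harmonic, 1 atm) at B3LYP-D3(BJ)/def2-SVP in the gas phase raises the barrier, counted from the separated molecules, by 13.6 kcal/mol. What does the standard state do to this figure? The same saddle point then has a barrier of 23.2 kcal/mol in free energy (harmonic, 1 M) above the separated molecules at ωB97M-V/def2-TZVP//B3LYP-D3(BJ)/def2-SVP in the gas phase. With the other treatment of the low modes one obtains a barrier of 23.9 kcal/mol in free energy (low modes after Grimme, 1 M) above the separated molecules at ωB97M-V/def2-TZVP//B3LYP-D3(BJ)/def2-SVP in the gas phase.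

From where is the count taken? The two partners can form a complex, which is a starting point of its own. Counted from there, the step shows a barrier of 18.0 kcal/mol in electronic energy above the complex of the two partners at ωB97M-V/def2-TZVP//B3LYP-D3(BJ)/def2-SVP in the gas phase. And in free energy from this zero? There stands a barrier of 20.0 kcal/mol in free energy (harmonic, 1 M) above the complex of the two partners at ωB97M-V/def2-TZVP//B3LYP-D3(BJ)/def2-SVP in the gas phase. How far apart do the two zeros lie on the level of the geometries? The answer is that counted from the complex of the two partners the barrier in electronic energy at B3LYP-D3(BJ)/def2-SVP in the gas phase is 9.2 kcal/mol higher than counted from the separated molecules. One caution: in a basis of this size each partner borrows the other's basis functions once the two are close, which lowers the complex and the transition state by a few kcal/mol against the separated molecules (basis-set superposition).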